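Which way round does the diazo compound `CC(C)=[N+]=[N-]` add to the alkyne `C#CC1OCCO1`, and what barrier goes with each orientation?

With its atoms labelled, the diazo compound is `C[C:9](C)=[N+:4]=[N-:1]`. C9 bears two methyl groups and is double-bonded to N4, and N4 is bonded to the terminal nitrogen N1. The alkyne is `C1COC([C:8]#[CH:3])O1`. C3 bears a hydrogen, and C8 bears a five-membered ring holding two oxygens, a cyclic acetal attached through the carbon between those oxygens. Each partner thus offers two reacting ends, and the ends can be paired in two ways.

One pairing is drawn as `C[C:9](C)=[N+:4]=[N-:1].C1COC([C:8]#[CH:3])O1>>C[C:9]1(C)[N:4]=[N:1][CH:3]=[C:8]1C1OCCO1`. Here C9-C8 forms and N1-C3 forms. The product is `CC1(C)N=NC=C1C1OCCO1`, and this route is the substituted carbon at carbon path. The other pairing is drawn as `C[C:9](C)=[N+:4]=[N-:1].C1COC([C:8]#[CH:3])O1>>C[C:9]1(C)[N:4]=[N:1][C:8](C2OCCO2)=[CH:3]1`. Here C9-C3 forms and N1-C8 forms. The product is `C[C:9]1(C)[CH:3]=[C:8](C2OCCO2)[N:1]=[N:4]1`, and this route is the substituted carbon at nitrogen path. Two bonds form on each path. C9-N4 drops to a single bond on both, and the carbon-carbon triple bond of the alkyne ends as a double bond in the new ring.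

From these structures the forecaster reasoned that the carbon end of the diazo compound would seek the more electrophilic end of the alkyne. The forecaster thought that the acetal group would pull on the triple bond through its two oxygens and leave C3 the more electrophilic carbon. It reasoned that C9 should therefore bond to C3 and that N1 should close onto C8. The forecaster argued that forming C9-C8 would press the two methyl groups against the acetal ring. It judged that this contact would be the main penalty. The forecaster expected that the substituted carbon at nitrogen path would have the lower barrier.

Unless something else is named, barriers are counted from the complex of the two partners and given in electronic energy, in the gas phase, at ωB97M-V/def2-TZVP//B3LYP-D3(BJ)/def2-SVP. On the two barriers: the blind forecast that the substituted carbon at nitrogen path would have the lower barrier does not hold: the barrier in electronic energy above the complex of the two partners at ωB97M-V/def2-TZVP//B3LYP-D3(BJ)/def2-SVP in the gas phase on the substituted carbon at carbon path, 14.8 kcal/mol, and that on the substituted carbon at nitrogen path, 14.9 kcal/mol, are about the same.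

Next come the transition states, where the reacting atoms form a ring of five atoms on each path. Bond orders are Wiberg bond orders in the IAO basis and charges are IAO charges, at B3LYP-D3(BJ)/def2-SVP. The saddle point of the substituted carbon at carbon path shows lengths of 2.33 Å for C9-C8 and 2.29 Å for N1-C3 at the transition state of the substituted carbon at carbon path. At the transition state of the substituted carbon at carbon path, C9-C8 and N1-C3 are about equally far along. The saddle point of the substituted carbon at nitrogen path shows lengths of 2.25 Å for C9-C3 and 2.38 Å for N1-C8 at the transition state of the substituted carbon at nitrogen path. The transition state is early in both paths.

Now the verdict on the fork. Set side by side, the barrier in electronic energy above the complex of the two partners at ωB97M-V/def2-TZVP//B3LYP-D3(BJ)/def2-SVP in the gas phase of the substituted carbon at nitrogen path and that of the substituted carbon at carbon path lie 0.1 kcal/mol apart, which counts as about the same. The substituted carbon at carbon path and the substituted carbon at nitrogen path lie too close to name a winner.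

What remains is to compare the two saddle points atom by atom, beginning with the alkyne carbons. The substituted carbon at carbon path carries -0.13 e on C8 at the transition state of the substituted carbon at carbon path and -0.23 e on C3. The substituted carbon at nitrogen path carries -0.24 e on C3 at the transition state of the substituted carbon at nitrogen path and -0.11 e on C8. At the diazo end, the two paths are about the same in the charge on C9 and the charge on N1, all at the transition state.

The two products come next. For this pair, the reaction energy in electronic energy between the minima at the two ends of the path at ωB97M-V/def2-TZVP//B3LYP-D3(BJ)/def2-SVP in the gas phase on the substituted carbon at carbon path, -58.7 kcal/mol, and that on the substituted carbon at nitrogen path, -57.9 kcal/mol, are about the same.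

The geometry optimisations carry energies of their own. The calculation gives the substituted carbon at carbon path a 13.3 kcal/mol barrier in electronic energy above the complex of the two partners at B3LYP-D3(BJ)/def2-SVP in the gas phase on the substituted carbon at carbon path. For the substituted carbon at nitrogen path it gives a 14.5 kcal/mol barrier in electronic energy above the complex of the two partners at B3LYP-D3(BJ)/def2-SVP in the gas phase on the substituted carbon at nitrogen path.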